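On the alkene `COC(OC)/[CH:8]=[CH:5]/C`, C5 carries a methyl group and C8 carries a carbon with two methoxy groups and one hydrogen; C5 and C8 each have one hydrogen of their own, and the double bond C8-C5 is drawn trans. Its partner is nitrous oxide, `[N-:4]=[N+:2]=[O:6]`, a chain of three atoms with N2 in the middle, a formal plus charge on N2, a formal minus charge on N4, and O6 at the other end with no formal charge. The product side is the single molecule `COC(OC)[C@@H:8]1[O:6][N:2]=[N:4][C@H:5]1C`, a ring of five atoms with a double bond between its two nitrogens. The step drawn here, read from left to right, is a 1,3-dipolar cycloaddition of nitrous oxide to an alkene.

Two bonds are new on the product side: O6-C8 forms and N4-C5 forms. What is gone is one bond from each of two double bonds: C8-C5 drops to a single bond, and O6-N2 drops to a single bond. The oxygen end of the chain is now bonded to C8, next to the carbon with the two methoxy groups, and the nitrogen end is bonded to C5, next to the methyl group. The formal charges on N2 and N4 are gone in the product, and C8 and C5 are both drawn as stereocentres.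

Electronic energies in the gas phase are used throughout; a reaction energy is the difference between the separate, relaxed molecules of the two sides; the geometries come from B3LYP-D3(BJ)/def2-SVP and stay the same at both levels. This step's reaction energy is -10.9 kcal/mol at B3LYP-D3(BJ)/def2-SVP and -6.4 kcal/mol at B3LYP-D3(BJ)/def2-TZVP: a shift of +4.5 kcal/mol. For this class (284 counted steps), the median shift is +4.0 kcal/mol and eight of ten fall between +3.4 kcal/mol and +4.7 kcal/mol; this step, one of those counted, lies inside that span. On a further step of the class, add 4.0 kcal/mol to the value at B3LYP-D3(BJ)/def2-SVP, and the result estimates that step's reaction energy at B3LYP-D3(BJ)/def2-TZVP, give or take 0.7 kcal/mol (how far that span reaches from its median); it is the shift's spread that the margin measures: how near either level comes to the true value is another matter. Applied to this step, the rule turns -10.9 kcal/mol into -6.9 kcal/mol (plus 4.0 kcal/mol); the value computed at B3LYP-D3(BJ)/def2-TZVP is -6.4 kcal/mol; the two values lie 0.5 kcal/mol apart, inside the margin; without the median shift the two values lie 4.5 kcal/mol apart.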